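Three bonds are my job in `COC(=O)c1ccc([C:4]2([C:3](=[O:8])[N-:1][Br:9])CC2)cc1>>COC(=O)c1ccc([C:4]2([N:1]=[C:3]=[O:8])CC2)cc1.[Br-:9]`: C4-N1 forms, C4-C3 breaks, N1-Br9 breaks. The step drawn here, read from left to right, is a Hofmann rearrangement of an N-haloamide anion to an isocyanate and a halide ion.

Now I look at the neighbours. C4 sits in a three-membered ring and also carries the benzene ring, whose opposite end holds the ester group. C3 is the carbonyl carbon, bonded to O8 and N1. N1 bears the formal negative charge and Br9. In the drawn product, C3-N1 rises to a double bond. So C4 has to move from C3 to N1, and Br9 has to leave as the bromide ion.

I have four questions. Does the path break into separate stages? How long are the three bonds at the saddle point? Which bond has come how far? Where does the negative charge go?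

I take the stages now. The path has a single stage. Next I fix the geometry. At the start I have C4-C3 measuring 1.54 Å at the reactant end of the path and N1-Br9 measuring 1.96 Å. The optimised saddle point has lengths of 2.03 Å for C4-N1 and 1.69 Å for C4-C3 and 2.56 Å for N1-Br9 at the transition state, and it carries a single imaginary frequency of 439i cm-1.

Lengths of different bonds are hard to compare, so I switch to a common measure. Here, charges are IAO charges and bond orders are Wiberg bond orders in the IAO basis, at B3LYP-D3(BJ)/ma-def2-SVP (with p functions on hydrogen). N1-Br9 has made 65% of its change in bond order at the transition state. For the other two, C4-N1 has made 27% of its change in bond order, and C4-C3 has made 35% of its change in bond order. I write down the ranking: at the transition state, N1-Br9 is further along than C4-N1, and N1-Br9 is further along than C4-C3 at the transition state. As for the sequence, along the path N1-Br9 changes before C4-N1.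

What about the carbonyl carbon? I read C3-N1 with a bond order of 1.71 at the transition state, with C3-O8 with a bond order of 1.59.

Where does this put the saddle point on the path? On average the three forming and breaking bonds stand at 43% of their change in bond order, and this is a central transition state.

Now I follow the charge. On the departing atom I find a charge of -0.10 e on Br9 at the reactant end of the path, and then a charge of -0.71 e on Br9 at the transition state. On its partner I find a charge of -0.57 e on N1 at the reactant end of the path, and then a charge of -0.35 e on N1 at the transition state.

That leaves the energies, and I fix the convention: unless something else is named, an energy here is a free energy (harmonic, 1 atm) at ωB97M-V/def2-TZVP on geometries from B3LYP-D3(BJ)/ma-def2-SVP (with p functions on hydrogen) in a conductor-like polarizable continuum model of water and a barrier is counted from the minimum at the reactant end of the path; the geometries were optimised in that medium too. How high is the climb? The calculation gives a barrier of 16.6 kcal/mol at ωB97M-V/def2-TZVP//B3LYP-D3(BJ)/ma-def2-SVP (with p functions on hydrogen) in a conductor-like polarizable continuum model of water, in free energy (harmonic, 1 atm), above the minimum at the reactant end of the path. Where does the step end? It ends with a reaction energy of -42.0 kcal/mol at ωB97M-V/def2-TZVP//B3LYP-D3(BJ)/ma-def2-SVP (with p functions on hydrogen) in a conductor-like polarizable continuum model of water, in free energy (harmonic, 1 atm), between the minima at the two ends of the path.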